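Reading `C[Si](C)(C)/[CH:1]=[CH:6]/[CH2:9][B:2]1OCCO1>>C[Si](C)(C)[C@@H:1]([CH:6]=[CH2:9])[B:2]1OCCO1` as drawn: C1 carries a trimethylsilyl group and one hydrogen, C6 next to it carries one hydrogen, and C9 is a methylene carrying boron. As drawn, from left to right, this step is a 1,3-borotropic shift of an allylboron compound.

Note to self on the reactant: it is an open chain of three carbons, C1, C6 and C9, with silicon on one end and boron on the other. C1-C6 is the double bond, drawn with the silyl group and C9 on opposite sides of it, and C6-C9 is a single bond. B2 has three bonds, one to C9 and one to each of two oxygens, and it carries no formal charge. Those oxygens belong to a ring.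

The ring is five-membered as drawn: boron, two oxygens and two methylene carbons, the two carbons bonded to each other. It comes through unchanged, and nothing else ring-shaped forms or opens. The three methyl groups stay on silicon, and the carbon-silicon bond is there on both sides. Each hydrogen stays on its carbon, and reactant and product are isomers.

Now the changes. B2-C1 forms and B2-C9 breaks, so boron passes from one end of the chain to the other. C9-C6 rises to a double bond, and C6-C1 drops to a single bond.

New in the product: C1 is a saturated carbon bearing silicon, boron, hydrogen and C6, drawn with one defined configuration, and C9 is the methylene end of a vinyl group.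

Electronic energies in the gas phase, barriers from the reactant at its lowest located minimum; both levels on geometries from B3LYP-D3(BJ)/def2-SVP. The barrier of this step: 42.2 kcal/mol at B3LYP/def2-SVP; 38.5 kcal/mol at B3LYP-D3(BJ)/def2-SVP; the move, -3.7 kcal/mol. That move has a median of -2.2 kcal/mol in its class (131 steps computed alike) and runs from -3.0 kcal/mol to -1.4 kcal/mol in eight of ten: this step lies under the lower end of that span. In eight of ten or more of these steps the class's median, added to the barrier at B3LYP/def2-SVP, gave the barrier at B3LYP-D3(BJ)/def2-SVP to within 0.8 kcal/mol: on a next step of the class computed alike allow for that much. For this step the sum did not come within the allowance: 40.0 kcal/mol, 1.5 kcal/mol from its barrier at B3LYP-D3(BJ)/def2-SVP; taken as it is, the barrier at B3LYP/def2-SVP misses that at B3LYP-D3(BJ)/def2-SVP by 3.7 kcal/mol; this step is itself among the 131 steps counted.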